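In the reactant `C[C@@H]1[C@H]2[C@@H]1[CH2:1][O:7]2` the carbon C1 is a methylene group: it carries the two hydrogens H1a and H1b, it is bonded to the ether oxygen O7, and its remaining bond goes to a carbon of the cyclopropane. O7 in turn is bonded to another cyclopropane carbon, so C1 and O7 belong to a four-membered ether ring fused to the three-membered carbocycle. The third cyclopropane carbon bears a methyl group, away from the reacting atoms.

The products as drawn are `C[C@@H]1[C@H]2[C@@H]1[C-:1]=[O+:7]2` and `[H][H]`. Both hydrogens leave the same carbon. C1-H1a breaks, C1-H1b breaks, and H1a-H1b forms. C1 is left with a formal negative charge and O7 with a formal positive one, and C1-O7 rises to a double bond in the drawing. At the saddle point C1, H1a and H1b form a three-membered ring of reacting atoms, with C1-O7 lying outside it. The bicyclic carbon skeleton and the methyl group are drawn alike on both sides.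

The saddle point and the minima on both sides of it were optimised at B3LYP-D3(BJ)/def2-SVP; the other levels enter as single points on those geometries. Two questions are open. How high is the barrier for expelling both hydrogens from one carbon? By how much does the number differ when another level is applied to these structures?

On conventions, energies are given in electronic energy at B3LYP-D3(BJ)/def2-SVP in the gas phase, unless something else is named, and a barrier is counted from the minimum at the reactant end of the path.

The shifts come before the barriers, beginning with the level that has the basis set of the geometry. Here, going from B3LYP-D3(BJ)/def2-SVP to B3LYP/def2-SVP//B3LYP-D3(BJ)/def2-SVP, in electronic energy in the gas phase, moves the barrier, counted from the minimum at the reactant end of the path, by 0.7 kcal/mol, which counts as about the same. For the next level, going from B3LYP-D3(BJ)/def2-SVP to M06-2X/def2-TZVP//B3LYP-D3(BJ)/def2-SVP, in electronic energy in the gas phase, raises the barrier, counted from the minimum at the reactant end of the path, by 6.3 kcal/mol. For the remaining one, going from B3LYP-D3(BJ)/def2-SVP to ωB97M-V/def2-TZVP//B3LYP-D3(BJ)/def2-SVP, in electronic energy in the gas phase, raises the barrier, counted from the minimum at the reactant end of the path, by 3.7 kcal/mol.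

As for the barriers of this one saddle point, on the geometries optimised at B3LYP-D3(BJ)/def2-SVP, the saddle point's and those of the minima on both sides, the barrier in electronic energy above the minimum at the reactant end of the path in the gas phase comes to 88.0 kcal/mol at B3LYP-D3(BJ)/def2-SVP, 88.6 kcal/mol at B3LYP/def2-SVP, 94.3 kcal/mol at M06-2X/def2-TZVP and 91.7 kcal/mol at ωB97M-V/def2-TZVP.

For the energy change of the whole step, the optimisation level yields a reaction energy of 78.6 kcal/mol in electronic energy between the minima at the two ends of the path at B3LYP-D3(BJ)/def2-SVP in the gas phase. The single points supply a reaction energy of 78.2 kcal/mol in electronic energy between the minima at the two ends of the path at B3LYP/def2-SVP//B3LYP-D3(BJ)/def2-SVP in the gas phase, a reaction energy of 77.5 kcal/mol in electronic energy between the minima at the two ends of the path at M06-2X/def2-TZVP//B3LYP-D3(BJ)/def2-SVP in the gas phase and a reaction energy of 75.5 kcal/mol in electronic energy between the minima at the two ends of the path at ωB97M-V/def2-TZVP//B3LYP-D3(BJ)/def2-SVP in the gas phase.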